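As drawn, the hydrogen source is ethane, `[CH3:6][CH3:7]`, whose two carbons C6 and C7 are joined to each other and carry nothing but hydrogen. The partner is the triazene `[H]/[N:5]=[N:3]\N`. Its nitrogen-nitrogen double bond runs between N5, a terminal nitrogen bearing one hydrogen, and N3, which carries an amino group. The products are ethylene, `[CH2:6]=[CH2:7]`, and the saturated chain of three nitrogens, `N[NH:3][NH2:5]`. Two bonds break, C7-H7 and C6-H6. Two bonds form, H7-N3 and H6-N5. C7-C6 rises to a double bond, and N3-N5 drops to a single bond. The six reacting atoms C6, H6, N5, N3, H7 and C7 close a ring of six atoms at the transition state.

From these structures alone the forecaster reasoned that the step would cost energy as written. It reasoned that taking two hydrogens from ethane should not be repaid by saturating the nitrogen-nitrogen double bond, so the transition state was expected to be late. The forecaster argued that the barrier should contain both the cost of the opposite hydrogenation and the energy difference of the reaction. Within the transfer of H7, the forecaster thought that C7-H7 would have to loosen before H7-N3 could be established. The forecaster pictured the amino group making the two ends unequal, yet it expected one transition state, no intermediate and a single continuous stage.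

Following the path requires two conventions. On the energies, what follows is electronic energy at B3LYP-D3(BJ)/def2-SVP in the gas phase wherever nothing else is named, with each barrier counted from the complex of the two partners. On the bonds, bond orders are Wiberg bond orders in the IAO basis.

The place to start is the pair of contacts between the hydrogens and the nitrogens, read against the two carbon-hydrogen bonds that still hold them: 26% into the stretch of the path in which the bonds change, the electronic energy at B3LYP-D3(BJ)/def2-SVP in the gas phase stands at 26.7 kcal/mol above the complex of the two partners; H7-N3 is 1.70 Å long (bond order 0.09), H6-N5 is 1.66 Å long (0.10), C7-H7 is 1.09 Å long (0.86), C6-H6 is 1.11 Å long (0.85).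

How high is the top of the path? The calculation finds a barrier of 54.8 kcal/mol in electronic energy above the complex of the two partners at B3LYP-D3(BJ)/def2-SVP in the gas phase. A single-point energy on the same geometry yields a barrier of 60.6 kcal/mol in electronic energy above the complex of the two partners at ωB97M-V/def2-TZVP//B3LYP-D3(BJ)/def2-SVP in the gas phase. On the height, the blind forecast of 50.0 kcal/mol for the barrier in electronic energy above the complex of the two partners at B3LYP-D3(BJ)/def2-SVP in the gas phase came out 4.8 kcal/mol too low.

Where does the top lie among the bond changes? In the computed path, the transition state lies at 56% of the stretch of the path in which the bonds change. As to its position, the blind forecast that the transition state would be late does not hold: judged by how far the bond changes have come, the transition state is central.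

Next comes the question of sequence among the four bonds to hydrogen. For the two bonds on the ethane side, along the path C6-H6 and C7-H7 change together. Concerning the transfer of H7 itself, the blind forecast that C7-H7 would change before H7-N3 along the path stays open: the calculation does not settle it.

The forecast that the path would run in one stage holds: the path runs in one stage.

What remains is the product end, where the same four distances are worth reading again, now with the hydrogens on the nitrogen side of the ring: 99% into the stretch of the path in which the bonds change, the electronic energy at B3LYP-D3(BJ)/def2-SVP in the gas phase stands at 37.7 kcal/mol above the complex of the two partners; H7-N3 is 1.03 Å long (bond order 0.85), H6-N5 is 1.03 Å long (0.88), C7-H7 is 1.86 Å long (0.07), C6-H6 is 2.03 Å long (0.04).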